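`c1ccc([N-:1][N+:2]#[CH:3])cc1.FC(F)(F)C[C:8]#[CH:7]`

Both reactions bring the same alkyne, `[CH:7]#[C:8]CC(F)(F)F`, to a chain of three atoms, N1, N2 and C3, with a phenyl ring on N1. In each chain the drawing places a formal negative charge on N1 and a formal positive charge on N2, and C3 is joined to N2 by a triple bond. On the alkyne, C7 carries a hydrogen atom and C8 a methylene group with a trifluoromethyl group on it. The hydrogen member is drawn as `c1ccc([N-:1][N+:2]#[CH:3])cc1.FC(F)(F)C[C:8]#[CH:7]>>FC(F)(F)C[c:8]1[cH:3][n:2][n:1](-c2ccccc2)[cH:7]1`, and the chloro member as `Cl[C:3]#[N+:2][N-:1]c1ccccc1.FC(F)(F)C[C:8]#[CH:7]>>FC(F)(F)C[c:8]1[c:3](Cl)[n:2][n:1](-c2ccccc2)[cH:7]1`. In both, C3-C8 forms and N1-C7 forms, with N2 kept between C3 and N1, and the product holds a five-membered ring of C3, N2, N1, C7 and C8. The one change stands on C3: a hydrogen atom in one reaction, a chlorine atom in the other. C3 is itself an atom that gains a bond, and the group stays on it into the product. N1, at the other end of the chain, lies two bonds from C3. Three questions open up. What does the group do to the barrier? Does it touch only C3-C8, or N1-C7 as well? Where does the step end in each member? What follows is electronic energy at ωB97M-V/def2-TZVP on geometries from B3LYP-D3(BJ)/def2-SVP in the gas phase wherever nothing else is named, with each barrier counted from the separated molecules. In the calculation, from the hydrogen member to the chloro member the barrier in electronic energy above the separated molecules at ωB97M-V/def2-TZVP//B3LYP-D3(BJ)/def2-SVP in the gas phase goes down by 4.0 kcal/mol, from 8.8 kcal/mol to 4.8 kcal/mol. Now to the two transition states, taken bond by bond. The bond to ask about next is C3-C8, which forms at the atom that carries the group. C3-C8 at the transition state of the chloro member, 2.38 Å, is longer than that bond at the transition state of the hydrogen member, 2.31 Å. N1-C7 forms at the other end of the chain, and its distance is the next question. N1-C7 at the transition state of the hydrogen member, 2.43 Å, is shorter than that bond at the transition state of the chloro member, 2.48 Å. Distances alone leave open how far each bond has come. The bond orders are of Wiberg's kind, in the IAO basis, at B3LYP-D3(BJ)/def2-SVP. Within one member, which of the two new bonds has come further? C3-C8 and N1-C7 are about equally far along at the transition state of the hydrogen member, and C3-C8 and N1-C7 are about equally far along at the transition state of the chloro member. Set side by side, the two members are about the same in the mean share of their change in bond order that the two forming bonds have made and the synchronicity, all at the transition state. As for the place of the saddle point on the path, the transition state is early in both members. The path then runs on to the ring, which carries the group on C3 in the product. For the whole step, the reaction energy in electronic energy between the separate, relaxed molecules of the two sides at ωB97M-V/def2-TZVP//B3LYP-D3(BJ)/def2-SVP in the gas phase for the hydrogen member, -111.4 kcal/mol, is higher than that for the chloro member, -118.4 kcal/mol. As a second reading, the barrier in electronic energy above the separated molecules at B3LYP-D3(BJ)/def2-SVP in the gas phase for the chloro member, 1.0 kcal/mol, is lower than that for the hydrogen member, 5.5 kcal/mol. And the distance C3-C8 at the transition state, does it go along with the barrier here? In this pair the lower barrier in electronic energy above the separated molecules at ωB97M-V/def2-TZVP//B3LYP-D3(BJ)/def2-SVP in the gas phase goes with the longer C3-C8 distance at the transition state.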